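`C[N:4](O[CH:8]=[O:1])[C:7](N)=O`

Notes to self, acyl shift with ring closure. The bonds change in a ring of four atoms at the saddle point: N4, C7, O1 and C8. The whole step is `C[N:4](O[CH:8]=[O:1])[C:7](N)=O>>C[N:4]1O[CH:8]1[O:1][C:7](N)=O`.

Reading the reactant `C[N:4](O[CH:8]=[O:1])[C:7](N)=O`: N4 carries a methyl group, the carbamoyl carbon C7 and an oxygen, and that oxygen is bonded to the formyl carbon C8, which is double-bonded to O1. In the product `C[N:4]1O[CH:8]1[O:1][C:7](N)=O` the carbamoyl group sits on O1, and N4, the bridging oxygen and C8 make up a ring of three atoms as drawn. So the bookkeeping is this. N4-C7 breaks. C7-O1 forms. N4-C8 forms, which closes the small ring. C8-O1 drops to a single bond. Two bonds form and one breaks in the same step.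

The saddle point and the minima on both sides were optimised at B3LYP-D3(BJ)/def2-SVP in the gas phase; every other level below is a single point on those geometries.

Open questions before any number goes in. How high is the climb to this saddle point? How much does that number move when the level changes? What does the reaction energy do across the same levels?

Convention for these notes: unless something else is named, an energy here is an electronic energy at B3LYP-D3(BJ)/def2-SVP in the gas phase, and a barrier is counted from the minimum at the reactant end of the path.

Barriers, going through the levels one after another. The geometry's own level yields a barrier of 63.0 kcal/mol in electronic energy above the minimum at the reactant end of the path at B3LYP-D3(BJ)/def2-SVP in the gas phase. Next in line stands a barrier of 63.6 kcal/mol in electronic energy above the minimum at the reactant end of the path at B3LYP/def2-SVP//B3LYP-D3(BJ)/def2-SVP in the gas phase. The third entry is a barrier of 61.9 kcal/mol in electronic energy above the minimum at the reactant end of the path at M06-2X/def2-TZVP//B3LYP-D3(BJ)/def2-SVP in the gas phase. The fourth is a barrier of 61.3 kcal/mol in electronic energy above the minimum at the reactant end of the path at ωB97M-V/def2-TZVP//B3LYP-D3(BJ)/def2-SVP in the gas phase.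

Reaction energies, same order. The optimised end points give a reaction energy in electronic energy between the minima at the two ends of the path at B3LYP-D3(BJ)/def2-SVP in the gas phase that comes to 28.4 kcal/mol. Then there is a reaction energy in electronic energy between the minima at the two ends of the path at B3LYP/def2-SVP//B3LYP-D3(BJ)/def2-SVP in the gas phase that comes to 27.8 kcal/mol. Third comes a reaction energy in electronic energy between the minima at the two ends of the path at M06-2X/def2-TZVP//B3LYP-D3(BJ)/def2-SVP in the gas phase that comes to 23.1 kcal/mol. Fourth comes a reaction energy in electronic energy between the minima at the two ends of the path at ωB97M-V/def2-TZVP//B3LYP-D3(BJ)/def2-SVP in the gas phase that comes to 24.9 kcal/mol.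

Now the shifts of the barrier against the geometry's own level, again in that order. Going from B3LYP-D3(BJ)/def2-SVP to B3LYP/def2-SVP//B3LYP-D3(BJ)/def2-SVP, in electronic energy in the gas phase, moves the barrier, counted from the minimum at the reactant end of the path, by 0.6 kcal/mol, which counts as about the same. Going from B3LYP-D3(BJ)/def2-SVP to M06-2X/def2-TZVP//B3LYP-D3(BJ)/def2-SVP, in electronic energy in the gas phase, lowers the barrier, counted from the minimum at the reactant end of the path, by 1.1 kcal/mol. Going from B3LYP-D3(BJ)/def2-SVP to ωB97M-V/def2-TZVP//B3LYP-D3(BJ)/def2-SVP, in electronic energy in the gas phase, lowers the barrier, counted from the minimum at the reactant end of the path, by 1.7 kcal/mol.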